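Start with the groups on and beside the reacting atoms of this step: `O=[S:1]1(=O)[CH2:6][C:5](c2ccccc2Cl)=[C:2](C(F)(F)F)[CH2:7]1>>O=[S:1]=O.FC(F)(F)[C:2]([C:5](c1ccccc1Cl)=[CH2:6])=[CH2:7]`. The step drawn here, read from left to right, is a cheletropic loss of sulfur dioxide from a 3-sulfolene to a diene. What sits on the reacting atoms? S1 carries two doubly bonded oxygens and is single-bonded to C6 and to C7, and each of these two carbons is a methylene carbon with two hydrogens. And one atom further along? C6 is bonded to C5, which carries a phenyl ring with a chlorine on the ring carbon ortho to the point of attachment. C7 is bonded to C2, which carries the trifluoromethyl group. C5 and C2 are joined by a double bond. How large is the ring? Count the drawing and you get five atoms, one sulfur and four carbons. What stands on the right? You now have two molecules in place of one. One is sulfur dioxide, where S1 is bonded to its two oxygens and to nothing else. The other is the diene, an open chain of four carbons that runs C6, C5, C2, C7, with C6 and C7 as its methylene ends. Which bonds are gone? C6-S1 breaks and C7-S1 breaks, and the ring is lost. Which bonds are new? You find no bond between two atoms that were unbonded on the left. The change lies in the carbon chain: C6-C5 rises to a double bond, C2-C7 rises to a double bond, and C5-C2 drops to a single bond. Both levels are run on one set of geometries, from B3LYP-D3(BJ)/def2-SVP; electronic energies in the gas phase are used throughout; by reaction energy is meant the difference between the separate, relaxed molecules of the two sides. At B3LYP-D3(BJ)/def2-SVP this step's reaction energy is 8.4 kcal/mol; at B3LYP-D3(BJ)/def2-TZVP it is 13.1 kcal/mol: the reaction energy shifts by +4.7 kcal/mol. Over 493 counted steps of this class, the median shift is +4.1 kcal/mol and eight of ten fall between +2.3 kcal/mol and +5.6 kcal/mol; this step is among those counted and lies inside that span. For a further step of this class, its reaction energy at B3LYP-D3(BJ)/def2-SVP plus 4.1 kcal/mol stands for the one at B3LYP-D3(BJ)/def2-TZVP, give or take 1.8 kcal/mol, that span's farthest reach from its median; it is the shift's spread that the margin measures: how near either level comes to the true value is another matter. For this step the rule yields 8.4 kcal/mol plus 4.1 kcal/mol, that is 12.5 kcal/mol, against 13.1 kcal/mol at B3LYP-D3(BJ)/def2-TZVP, a gap of 0.6 kcal/mol, inside the margin.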